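`C[C:2](C[C@:4](C)(O)[CH:5]=O)=[O:1]`

C4-C2 must form, C5-O1 must form, C4-C5 must break and C2-O1 must drop to a single bond in this reaction: `C[C:2](C[C@:4](C)(O)[CH:5]=O)=[O:1]>>C[C@@:2]1([O:1][CH:5]=O)C[C@:4]1(C)O`. The bonds that change in this step: a carbon-carbon bond forms, a carbon-oxygen bond forms, a carbon-carbon bond breaks and a carbon-oxygen double bond becomes a single bond; the members of its class, steps that start from one molecule, drawn from two public data sets and recomputed here, share this pattern. In the steps of one class the same bonds change and the same ones share an atom; the members have at most 10 non-hydrogen atoms. The reactant is one open-chain molecule with two carbonyl groups. C2 is a ketone carbon: it carries a methyl group, the double bond to O1 and a methylene carbon. That methylene links C2 to C4, a stereocentre bearing a methyl group, a hydroxyl group and the aldehyde carbon C5, which has one hydrogen and its own carbonyl oxygen. C2 and C4 are one carbon apart in the chain. At the saddle point the reacting atoms C2, O1, C5 and C4 make up a ring of four atoms. The product has two new features: a cyclopropane ring of C2, C4 and the methylene carbon, and a formate ester on that ring, with O1 joining C5 to C2. C2 now bears a methyl group and the ester oxygen O1 and is a new stereocentre; C4 bears a methyl group and a hydroxyl group. One level throughout, B3LYP-D3(BJ)/def2-SVP, gas phase, geometries and harmonic frequencies included; in this class one molecule passes through the saddle point; each barrier is taken from the minimum at the reactant end of the path. To the electronic barrier is added the change in zero-point energy, the energy that a molecule's vibrations keep even at absolute zero. This step has an electronic barrier of 68.0 kcal/mol; with zero-point energy it stands at 66.4 kcal/mol: a correction of -1.6 kcal/mol. -2.3 kcal/mol is the median correction over 118 of the class's steps, and -3.8 kcal/mol to -1.5 kcal/mol holds four in five of them; the step told here lies inside that range. Taking 2.3 kcal/mol off the electronic barrier of each of these steps gave the one with zero-point energy to within 1.5 kcal/mol in at least four cases in five: the margin to keep. What the median correction gives here, 65.7 kcal/mol, misses the computed 66.4 kcal/mol by 0.7 kcal/mol: inside the margin.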